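Which of all these numbers is really the barrier of this step, you ask?

Start with the ring of five atoms in which the bonds change, which you can trace in the reaction as drawn: `C=C[C:9]#[N+:5][O-:3].C[C:6](c1cccs1)=[O:8]>>C=C[C:9]1=[N:5][O:3][C@@:6](C)(c2cccs2)[O:8]1`. The step drawn here, read from left to right, is a 1,3-dipolar cycloaddition of a nitrile oxide to a carbonyl group. Three of the ring atoms, C9, N5 and O3, come from `C=C[C:9]#[N+:5][O-:3]`, and the other two, C6 and O8, are the carbonyl carbon and oxygen of `C[C:6](=[O:8])c1cccs1`. Two bonds form, C9-O8 and O3-C6. O8-C6 drops to a single bond, and C9-N5 is drawn as a triple bond on the left and a double bond on the right.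

So there is one saddle point between the two separated molecules and the ring. How high does it stand? Does that height stay the same when we change the kind of energy we count? And where does each further term push it?

We need a convention before any number: energies are given in electronic energy at ωB97M-V/def2-TZVP//B3LYP-D3(BJ)/def2-SVP in the gas phase and a barrier is counted from the separated molecules, unless something else is named. On that footing the calculation gives a 13.3 kcal/mol barrier in electronic energy above the separated molecules at ωB97M-V/def2-TZVP//B3LYP-D3(BJ)/def2-SVP in the gas phase.

Now take the terms one at a time. Zero-point energy is the energy of vibration that every molecule keeps even at absolute zero. With that term included, the saddle point stands at a 13.9 kcal/mol barrier in electronic energy with zero-point energy above the separated molecules at ωB97M-V/def2-TZVP//B3LYP-D3(BJ)/def2-SVP in the gas phase. Enthalpy is the next kind, and the step has a 13.4 kcal/mol barrier in enthalpy above the separated molecules at ωB97M-V/def2-TZVP//B3LYP-D3(BJ)/def2-SVP in the gas phase.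

Then comes free energy, where the calculation places a 26.7 kcal/mol barrier in free energy (harmonic, 1 atm) above the separated molecules at ωB97M-V/def2-TZVP//B3LYP-D3(BJ)/def2-SVP in the gas phase. How big is that move when both kinds of energy are taken at the level of the geometry? Going from electronic energy to free energy (harmonic, 1 atm) at B3LYP-D3(BJ)/def2-SVP in the gas phase raises the barrier, counted from the separated molecules, by 13.4 kcal/mol.

What happens when the low vibrational modes are handled differently? The answer here is a 27.5 kcal/mol barrier in free energy (low modes after Grimme, 1 atm) above the separated molecules at ωB97M-V/def2-TZVP//B3LYP-D3(BJ)/def2-SVP in the gas phase.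

One choice remains, the standard state. Changing it in the harmonic treatment leaves a 24.8 kcal/mol barrier in free energy (harmonic, 1 M) above the separated molecules at ωB97M-V/def2-TZVP//B3LYP-D3(BJ)/def2-SVP in the gas phase. The same change with the Grimme treatment of the low modes brings a 25.6 kcal/mol barrier in free energy (low modes after Grimme, 1 M) above the separated molecules at ωB97M-V/def2-TZVP//B3LYP-D3(BJ)/def2-SVP in the gas phase.

Every one of these numbers belongs to the same saddle point, so whenever you quote a barrier, quote its kind of energy and its standard state with it.

And where does the step lead? It ends at the closed ring of `C=CC1=NO[C@@](C)(c2cccs2)O1`. The path has a reaction energy of -17.6 kcal/mol in electronic energy between the minima at the two ends of the path at B3LYP-D3(BJ)/def2-SVP in the gas phase. The step has a reaction energy of -29.2 kcal/mol in electronic energy between the minima at the two ends of the path at ωB97M-V/def2-TZVP//B3LYP-D3(BJ)/def2-SVP in the gas phase.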